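`N[C:2](=O)[OH:3].CO[CH2:6]C`

Notes to self on this step. The bonds to make are C6-C2 and H6-O3, and the bonds to break are C6-H6 and C2-O3. The reaction as drawn: `N[C:2](=O)[OH:3].CO[CH2:6]C>>CO[CH:6](C)[C:2](N)=O.[OH2:3]`.

Reading the partners atom by atom. In `N[C:2](=O)[OH:3]`, C2 carries a nitrogen, a doubly bonded oxygen and the hydroxyl oxygen O3. In the ether `C[CH2:6]OC`, C6 carries the ether oxygen, a methyl group, one further hydrogen and H6. The nitrogen and the doubly bonded oxygen stay on C2 throughout. The ether oxygen and the methyl group stay on C6, and the methyl group on the ether oxygen has no bond that changes. On the product side, C2 and C6 are joined in the amide `CO[CH:6](C)[C:2](N)=O`, and O3 holds the former H6 in the second product, `[OH2:3]`. That is one carbon swapping oxygen for carbon and the other swapping hydrogen for carbon, with H6 moving from carbon to oxygen. At the transition state the reacting atoms C2, O3, H6 and C6 form a ring of four atoms.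

Open points for when I reread this. Where on the path does the transition state lie? How high does it stand? How far has each bond come there? Do the four bonds change together or one after the other?

Conventions: energies are given in electronic energy at B3LYP-D3(BJ)/def2-SVP in the gas phase, unless something else is named, and a barrier is counted from the complex of the two partners. Also, by bond order is meant the Wiberg bond order in the IAO basis.

Now the walk along the path, from the reactant end. The things to watch are the two distances across the ring, C6-C2 and H6-O3, beside the two bonds that break, C6-H6 and C2-O3. In the calculation, at 51% of the stretch of the path in which the bonds change the electronic energy at B3LYP-D3(BJ)/def2-SVP in the gas phase is 93.1 kcal/mol above the complex of the two partners, with C6-C2 at 2.10 Å (bond order 0.19), H6-O3 at 1.49 Å (0.14), C6-H6 at 1.17 Å (0.56), C2-O3 at 1.81 Å (0.52).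

Next, the top of the path, and where it sits. The transition state lies at 57% of the stretch of the path in which the bonds change, and judged by how far the bond changes have come, the transition state is central. The saddle point comes with a barrier of 98.0 kcal/mol in electronic energy above the complex of the two partners at B3LYP-D3(BJ)/def2-SVP in the gas phase. Beside it goes a barrier of 98.5 kcal/mol in electronic energy above the complex of the two partners at ωB97M-V/def2-TZVP//B3LYP-D3(BJ)/def2-SVP in the gas phase.

What about the individual bonds at that saddle point? C6-H6 is further along than C6-C2 at the transition state, and C2-O3 is further along than C6-C2 at the transition state.

And the sequence over the whole stretch: together, or one by one? For the two bonds that break, C2-O3 reaches half of its change at 49% of the stretch of the path in which the bonds change and C6-H6 reaches half of its change at 53% of that stretch. For the two that form, H6-O3 reaches half of its change at 59% of that stretch and C6-C2 reaches half of its change at 62% of that stretch.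

Then the same four bonds once more, on the product side of the top. Beyond the transition state, at 74% of the stretch of the path in which the bonds change the electronic energy at B3LYP-D3(BJ)/def2-SVP in the gas phase is 77.2 kcal/mol above the complex of the two partners, with C6-C2 at 1.97 Å (bond order 0.64), H6-O3 at 0.97 Å (0.76), C6-H6 at 1.79 Å (0.06), C2-O3 at 1.94 Å (0.21).

The point at 74% of that stretch is not the path's end: its energy stands 63.2 kcal/mol above the minimum at the product end of the path. For the whole step the calculation gives a reaction energy of 14.0 kcal/mol in electronic energy between the minima at the two ends of the path at B3LYP-D3(BJ)/def2-SVP in the gas phase.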